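`CC(C)C[N+:7]([B-:9](Cl)(Cl)[CH2:4][CH:8]=[CH2:2])=[CH2:3]`

C2-C3 has to form and C4-B9 has to break in `CC(C)C[N+:7]([B-:9](Cl)(Cl)[CH2:4][CH:8]=[CH2:2])=[CH2:3]>>CC(C)C[N:7]([B:9](Cl)Cl)[CH2:3][CH2:2][CH:8]=[CH2:4]`. As drawn, from left to right, this step is a transfer of the allyl group from boron to the imine carbon within the adduct of an allylborane with an imine, over a ring of six, giving an aminoborane. The reactant carries formal charges on two neighbouring atoms: plus on N7, minus on B9. N7 bears an isobutyl group and a double bond to C3, a methylene carbon. B9 bears two chlorines and the allyl group, held through its methylene carbon C4. C4 is bonded to C8, which has one hydrogen, and C8 is double-bonded to C2, the methylene end of the allyl group. The new C2-C3 bond joins this end of the allyl group to the imine carbon. C2-C8 drops to a single bond, C8-C4 rises to a double bond, and N7-C3 drops to a single bond. In the product, N7 carries a chain of four carbons, C3, C2, C8 and C4, with C4 as its methylene end. B9 has three bonds, to the two chlorines and N7, and the product has no formal charges. The zero of every barrier is the reactant at its lowest located minimum; the structures are the gas-phase ones throughout, and a solvent model is laid on them in single-point calculations; the level is B3LYP-D3(BJ)/def2-SVP throughout, and the kind of energy is electronic. This step has a barrier of 6.0 kcal/mol in the gas phase and one of 6.8 kcal/mol in a conductor-like polarizable continuum model of toluene; the shift with the change of medium is +0.8 kcal/mol. With 81 steps of this class counted, the shift of the barrier has +1.2 kcal/mol as its median and +0.5 kcal/mol to +1.8 kcal/mol as the span of eight in ten; this step belongs to those counted and lies within that span. With a further step of the class in view, its barrier in the gas phase plus 1.2 kcal/mol stands for the one in the conductor-like model of toluene; the margin that goes with the estimate is 0.7 kcal/mol (so far does the span reach from its median); no error of a continuum model is in that margin, only the spread of the shift; the margin of this class is larger than half of its median shift (0.7 kcal/mol against 1.2 kcal/mol): in eight of ten counted steps the barrier shifts the same way, by +0.5 kcal/mol at one end and +1.8 kcal/mol at the other. With this step's own numbers the rule reads 6.0 kcal/mol plus 1.2 kcal/mol, or 7.2 kcal/mol, while the conductor-like model of toluene gives 6.8 kcal/mol; the gap, 0.4 kcal/mol, lies inside the margin; with nothing added the gap would be 0.8 kcal/mol.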